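Let us start with what the forecaster had in front of it: the structures, the bonds that change, the level, the medium and the question. It had no number of the calculation, so it could see no barrier, no length and no charge.

Here is the step on the board: `COc1cc[c:2]([N:3]=[N+:4]=[N-:7])[n:6]n1>>COc1cc[c:2]2[n:3][n:4][n:7][n:6]2n1`.

The step drawn here, read from left to right, is an azide-tetrazole ring closure.

Reading the labels, we have a six-membered ring with two neighbouring nitrogens, a methoxy group on one ring carbon and an azide chain on C2. The chain runs N3, N4, N7, and N6 is the ring nitrogen joined to C2. When N6-N7 forms, a new five-membered ring closes through C2, N3, N4, N7 and N6, fused to the old ring. Nothing in the drawing breaks.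

Let us walk through the forecaster's thinking. The forecaster reasoned that the lone pair on N6 would bond to N7. It pictured the cost of the climb in three parts: bending the azide, bringing N6 and N7 together, and giving up some delocalisation in the six-membered ring. The forecaster argued that the methoxy group would push electron density into the ring and make N6 a stronger nucleophile. It expected the ring to make the end of the azide somewhat more electrophilic. Both effects should favour closure. From these costs and this help it guessed a figure for the barrier. The forecaster reasoned that N6-N7 at the transition state should lie about midway between the contact in the reactant and the finished single bond. It concluded that the transition state would be central.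

Now we turn to the calculation. It locates a saddle point with a single imaginary frequency of 244i cm-1. The path has a single stage.

A word on our bookkeeping: energies are given in electronic energy at ωB97M-V/def2-TZVP//B3LYP-D3(BJ)/def2-SVP in the gas phase, unless something else is named, and a barrier is counted from the minimum at the reactant end of the path.

How high is the saddle point above the azide? With the saddle point and the minima on both sides kept as optimised at B3LYP-D3(BJ)/def2-SVP, the barrier in electronic energy above the minimum at the reactant end of the path in the gas phase comes to 18.5 kcal/mol at B3LYP-D3(BJ)/def2-SVP, 17.3 kcal/mol at B3LYP/6-31G(d), 18.9 kcal/mol at PBE0-D3(BJ)/def2-SVP, 18.8 kcal/mol at PBE0-D3(BJ)/def2-TZVP and 18.8 kcal/mol at ωB97M-V/def2-TZVP. The blind forecast of 22.0 kcal/mol for the barrier in electronic energy above the minimum at the reactant end of the path at ωB97M-V/def2-TZVP//B3LYP-D3(BJ)/def2-SVP in the gas phase came out 3.2 kcal/mol too high.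

Beyond the saddle point lies the closed product, with a reaction energy of -11.9 kcal/mol in electronic energy between the minima at the two ends of the path at ωB97M-V/def2-TZVP//B3LYP-D3(BJ)/def2-SVP in the gas phase.

We can also wrap the molecule in a continuum. Going from the gas phase to the SMD (solvation model based on density) continuum model of acetonitrile at B3LYP-D3(BJ)/def2-SVP, in electronic energy, moves the barrier, counted from the reactant at its lowest located minimum, by 1.0 kcal/mol, which counts as about the same. Repeating this with a second continuum, going from the gas phase to the SMD (solvation model based on density) continuum model of toluene at B3LYP-D3(BJ)/def2-SVP, in electronic energy, moves the barrier, counted from the reactant at its lowest located minimum, by 0.8 kcal/mol, which counts as about the same.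

Let us look now at the geometry of the closing bond. The finished ring has N6-N7 at 1.34 Å at the product end of the path. The optimised saddle point has N6-N7 at 2.08 Å at the transition state. The forecast of 2.00 Å for N6-N7 came out 0.08 Å too short, which counts as a hit.

Next we ask about the electrons, and we need one convention for that: by bond order is meant the Wiberg bond order in the IAO basis, by charge the IAO charge, at B3LYP-D3(BJ)/def2-SVP.

The two nitrogens that meet begin with a charge of -0.20 e on N6 at the reactant end of the path and a charge of -0.13 e on N7. At the saddle point we have a charge of -0.11 e on N6 at the transition state and a charge of -0.06 e on N7.

What do the bonds look like at that point? The new bond shows a bond order of 0.37 for N6-N7, and N6-N7 stands at 28% of its change in bond order. Around the closing ring we also write down a bond order of 1.17 for C2-N3, a bond order of 2.17 for N4-N7 and a bond order of 1.43 for C2-N6.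

The blind forecast that the transition state would be central does not hold: the saddle point is early.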